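`C[SiH:2](C)[CH2:9][C:3](c1ccc(F)cc1)=[O:5]`

The reacting atoms of this ketone lie in one chain. C3 is the carbonyl carbon: it carries the doubly bonded oxygen O5, an aryl ring and the methylene carbon C9. The aryl ring is a phenyl ring with a fluorine para to C3. C9 bears two hydrogen atoms and the silicon atom Si2, and Si2 bears two methyl groups and one hydrogen atom. The silyl group thus stands on the carbon next to the carbonyl carbon, and O5 and C9 are both bonded to C3. The reaction as drawn is `C[SiH:2](C)[CH2:9][C:3](c1ccc(F)cc1)=[O:5]>>C[SiH:2](C)[O:5][C:3](c1ccc(F)cc1)=[CH2:9]`. As drawn, from left to right, this step is a 1,3-shift of a silyl group from carbon to oxygen.

Four bonds change among the atoms Si2, C9, C3 and O5. Si2-O5 forms, between two atoms that share no bond in the ketone. Si2-C9 breaks. C9-C3 rises to a double bond, and C3-O5 drops to a single bond. What is new in the product, a silyl enol ether, is an oxygen bridge between silicon and carbon and a terminal methylene end: O5 now has two neighbours, Si2 and C3, and C9 bears its two hydrogen atoms and a double bond to C3. Si2 has four neighbours on each side of the arrow, with O5 standing where C9 stood. C3 has three neighbours on each side, namely the aryl ring, C9 and O5. The fluorinated ring, the two methyl groups and the hydrogen atom on Si2 appear unaltered on both sides. The drawing gives the connectivity of the two end points and leaves open the order in which these changes take place.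

B3LYP-D3(BJ)/def2-SVP, gas phase, for energies, geometries and harmonic frequencies alike; in this class one molecule passes through the saddle point, and both barriers count from the reactant at its lowest located minimum. The energy that vibrations keep at absolute zero, the zero-point energy, differs between starting point and saddle point: that difference is added. The barrier goes from 33.1 kcal/mol in electronic energy to 32.2 kcal/mol with zero-point energy: by -0.9 kcal/mol. 135 reactions counted for the class: a median correction of -1.0 kcal/mol, four in five between -1.2 kcal/mol and -0.8 kcal/mol. Among these reactions a correction of -1.0 kcal/mol brought the electronic barrier to the one with zero-point energy, within a margin of 0.2 kcal/mol, in at least four cases in five. What the median correction gives here, 32.1 kcal/mol, misses the computed 32.2 kcal/mol by 0.1 kcal/mol: inside the margin.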